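`FC(F)(F)[C:9]#[N+:1][O-:6].CC/[CH:4]=[CH:2]/[N+](=O)[O-]>>CC[C@H:4]1[C:9](C(F)(F)F)=[N:1][O:6][C@@H:2]1[N+](=O)[O-]`

`FC(F)(F)[C:9]#[N+:1][O-:6].CC(C)/[CH:4]=[CH:2]/[N+](=O)[O-]>>CC(C)[C@@H:4]1[C:9](C(F)(F)F)=[N:1][O:6][C@H:2]1[N+](=O)[O-]`

Read from left to right, both reactions drawn here are of one class: each is a 1,3-dipolar cycloaddition of a nitrile oxide to an alkene.

The nitrile oxide is the same molecule in the ethyl member and the isopropyl member: carbon C9 is triple-bonded to N1, which bears the plus charge, O6 sits on the end of the chain with the minus charge, and a trifluoromethyl group hangs on C9. In both members the alkene partner has its double bond between C4 and C2, with a nitro group and a hydrogen on C2 and a hydrogen on C4. The nitrile oxide adds across that double bond in the same way in both reactions: two new bonds form, C9-C4 and O6-C2. C4-C2 drops to a single bond, and C9-N1 drops from a triple to a double bond. As drawn, no bond breaks and no atom leaves: everything in the two starting molecules ends up in the product.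

The one group that changes sits on C4: the ethyl member has an ethyl group there, and the isopropyl member has an isopropyl group. C4 is an atom that gains a bond, so the changed group stands directly on a reacting atom. Each product is a ring of five atoms, running C4, C9, N1, O6, C2 and back to C4, and the substituents stay on the atoms that carried them. C2 and C4 are stereocentres in both products as drawn.

Each structure is the one optimised in the gas phase, with the solvent model added by a single-point calculation; both members' barriers are counted from the separated molecules; the barriers are given in electronic energy, all of them at B3LYP-D3(BJ)/def2-SVP; gaps of 1.0 kcal/mol or less are left uncalled. In the gas phase the barrier is 7.3 kcal/mol for the ethyl member and 6.2 kcal/mol for the isopropyl member; the isopropyl member's is the lower by 1.1 kcal/mol. In a conductor-like polarizable continuum model of acetonitrile the calculation gives 8.3 kcal/mol for the ethyl member and 7.2 kcal/mol for the isopropyl member: the isopropyl member has the lower barrier, by 1.1 kcal/mol. Set against the gas phase, the conductor-like model of acetonitrile moves the ethyl member's barrier by +1.0 kcal/mol and the isopropyl member's by +1.0 kcal/mol; the gap, the isopropyl member's barrier less the ethyl member's, stays at -1.1 kcal/mol: unchanged to the tenth. Over 781 counted pairs, made of 884 reactions of this class, a barrier's move has a median size of 1.6 kcal/mol, a gap's move one of 0.3 kcal/mol, and eight of ten gaps move by no more than 0.7 kcal/mol; where the gap is called in the gas phase, in 445 pairs, the order holds in the conductor-like model of acetonitrile in 388, turns in 1 and is too close to call in 56; this pair is one of those counted. When a further pair of the class is taken up, the gap in the conductor-like model of acetonitrile is usually found within 0.7 kcal/mol of the gap in the gas phase; a barrier by itself moves by 1.6 kcal/mol in the median, at least twice as far as a gap (0.3 kcal/mol); how true the continuum model is lies outside these numbers. This pair's gap moves by 0.0 kcal/mol, within the allowance of 0.7 kcal/mol; the isopropyl member has the lower barrier in the gas phase and in the conductor-like model of acetonitrile alike: the order holds.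

How often such an estimate holds was counted on some computed cases of the class; for further cases it may hold less often.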